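Question: what happens, bond by bond, in the step `F[c:5]1nc[cH:4][n:7][n:2]1.COc1ccc(C[C:6]#[CH:8])cc1>>COc1ccc(C[c:6]2[c:5](F)nc[cH:4][cH:8]2)cc1.[N:7]#[N:2]`, and how high is its barrier?

Fluorine sits on C5, a ring carbon bonded to N2 and to a further ring nitrogen. C4 carries a hydrogen and is bonded to N7, and N2 and N7 are neighbours in the six-membered ring. On the alkyne, C6 carries the methylene group that leads to the methoxyphenyl ring, and C8, the terminal carbon, carries a hydrogen. Partner A is `F[c:5]1nc[cH:4][n:7][n:2]1`, which bears N2, C4, C5 and N7, and partner B is `[CH:8]#[C:6]Cc1ccc(OC)cc1`, which bears C6 and C8. Two bonds form, C5-C6 and C4-C8, so the fluorine-bearing carbon ends up bonded to the carbon with the methylene group. Two bonds break, C5-N2 and N7-C4, and N2 and N7 leave as dinitrogen. The product ring keeps the remaining ring nitrogen, with fluorine still on C5. The step drawn here, read from left to right, is a Diels-Alder reaction of a triazine or pyridazine with an alkyne in which dinitrogen leaves in the same kinetic step. From the saddle point the path followed at this level leads down to the aromatic ring and dinitrogen and passes the bicyclic adduct's geometry without stopping at a minimum.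

How long are the four bonds at the transition state, how far has each come, and in what order do they change? The optimised structure has C5-C6 at 2.25 Å and C4-C8 at 2.09 Å and C5-N2 at 1.37 Å and N7-C4 at 1.38 Å at the transition state. Bond orders are Wiberg bond orders in the IAO basis and charges are IAO charges, at B3LYP-D3(BJ)/def2-SVP. For the new bonds, C5-C6 has made 22% of its change in bond order at the transition state, and C4-C8 has made 27% of its change in bond order. For the ring bonds that break, C5-N2 has made 13% of its change in bond order, and N7-C4 has made 16% of its change in bond order. The four forming and breaking bonds have made 20% of their change in bond order on average, and this is an early transition state.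

What of the sequence? The path runs in two stages through a single transition state, with no minimum between them. Along the path C4-C8 changes before C5-N2, and along the path C5-C6 changes before N7-C4. Along the path N7-C4 and C5-N2 change together.

Which partner gives electrons at the saddle point? Partner B has given up 0.09 e of charge at the transition state, and partner A has taken up 0.09 e of charge at the transition state.

How high is the barrier? For the energies, the level is ωB97M-V/def2-TZVP//B3LYP-D3(BJ)/def2-SVP in the gas phase, the energies are given in enthalpy and a barrier is counted from the separated molecules, unless something else is named. The calculation gives a barrier of 22.8 kcal/mol at ωB97M-V/def2-TZVP//B3LYP-D3(BJ)/def2-SVP in the gas phase, in enthalpy, above the separated molecules.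

What does it cost, in electronic energy, to bend each partner into shape? The electronic distortion energy of partner B at B3LYP-D3(BJ)/def2-SVP in the gas phase, 12.6 kcal/mol, is smaller than that of partner A, 22.5 kcal/mol. The 22.5 kcal/mol of electronic energy to distort partner A, the 12.6 kcal/mol of electronic energy to distort partner B and the electronic interaction energy of -16.9 kcal/mol between them add up to the barrier of 18.2 kcal/mol in electronic energy above the separated molecules at B3LYP-D3(BJ)/def2-SVP in the gas phase.

Where does the step end, once the new ring and dinitrogen stand apart? The computed step closes with a -100.5 kcal/mol reaction energy at ωB97M-V/def2-TZVP//B3LYP-D3(BJ)/def2-SVP in the gas phase, in enthalpy, between the separate, relaxed molecules of the two sides.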